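In `C[O:8][C:7][CH2:6]C(F)(F)F>>C[O:8]/[CH:7]=[CH:6]/C(F)(F)F`, the bond to be made is H6-C7 and the bond to be broken is H6-C6. The step drawn here, read from left to right, is a 1,2-shift of hydrogen in a singlet carbene. The reactant, `C[O:8][C:7][CH2:6]C(F)(F)F`, is a chain of three carbon atoms with a methoxy group at one end and three fluorine atoms at the other. Its carbene carbon is C7, which has two neighbours, O8 and C6, and carries no hydrogen. O8 links C7 to the methyl group, which stands unchanged in both structures. C6 is a methylene centre: it carries H6, a second hydrogen without a label and the trifluoromethyl group, and its fourth bond goes to C7. Two carbon atoms take part directly in the exchange of partners, C6 as the atom that gives up a hydrogen and C7 as the atom that receives it. The unnamed hydrogen on C6, the three carbon-fluorine bonds and the bond from C6 to the trifluoromethyl carbon are the same in both drawings. O8-C7 is drawn as a single bond on both sides. Neither structure contains a ring or a formal charge, and the two structures are isomers, built from the same atoms. The product, `C[O:8]/[CH:7]=[CH:6]/C(F)(F)F`, is new in two respects: C6-C7 rises to a double bond, and C7 now bears the former H6. Across this double bond the methoxy group on C7 and the trifluoromethyl group on C6 stand trans as drawn, and each of the two carbon atoms carries one hydrogen. In this class one molecule passes through the saddle point; level, geometries and harmonic frequencies: B3LYP-D3(BJ)/def2-SVP; an ideal gas, 298.15 K, 1 atm; barriers count from the reactant at its lowest located minimum. A Gibbs free energy of activation adds to the electronic barrier the changes in zero-point energy, thermal enthalpy and, times minus the temperature, entropy. In electronic energy 24.9 kcal/mol, in free energy 23.4 kcal/mol: this reaction's correction comes to -1.5 kcal/mol. In the 117 reactions counted for this class the median correction is -1.6 kcal/mol, four in five from -2.6 kcal/mol to -0.8 kcal/mol; here it lies inside that range. What to try on a further reaction of the class: take off 1.6 kcal/mol, allow a margin of 1.0 kcal/mol; at least four cases in five stayed inside that. Here: 23.3 kcal/mol with the median correction, 23.4 kcal/mol by the calculation: 0.1 kcal/mol apart, inside the margin.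

How often such an estimate holds was counted on some computed cases of the class; for further cases it may hold less often.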